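What does it do to a cycloaddition when one group on the nitrogen of the dipole is exchanged and nothing else is touched? Look at the allyl member as drawn: `C=CC[N+:7](=[CH2:9])[O-:5].N#C/[CH:8]=[CH:4]\C#N>>C=CC[N:7]1[CH2:9][C@H:8](C#N)[C@H:4](C#N)[O:5]1`. The dipole `C=CC[N+:7](=[CH2:9])[O-:5]` carries an allyl group on N7, and the alkene `N#C/[CH:8]=[CH:4]\C#N` carries one cyano group on C8 and another on C4. In the cyclopropyl member the alkene stays and the dipole becomes `C1CC1[N+:7](=[CH2:9])[O-:5]`, with a cyclopropyl group in the same place on N7.

Read the drawing with me. C9 bonds to C8 and O5 bonds to C4, and these are the two bonds that form. C9-N7 drops to a single bond, and C8-C4 drops to a single bond. The product ring has five atoms. And where does the varied group sit? On N7, the middle atom of the dipole, which keeps its three neighbours and takes no new bond. C9 and O5, the two dipole atoms that do form new bonds, each stand one bond away from N7.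

That leaves three questions open. How high is the barrier in each member? Does one new bond answer to the exchange differently from the other? Does the end of the step move at all?

For the energies, the level is ωB97M-V/def2-TZVP//B3LYP-D3(BJ)/def2-SVP in the gas phase, the energies are given in electronic energy and a barrier is counted from the separated molecules, unless something else is named. What does the exchange do to the barrier? Going from the cyclopropyl member to the allyl member lowers the barrier in electronic energy above the separated molecules at ωB97M-V/def2-TZVP//B3LYP-D3(BJ)/def2-SVP in the gas phase by 3.2 kcal/mol, from 6.3 kcal/mol to 3.1 kcal/mol. Beside that pair stands a second one: the barrier in electronic energy above the separated molecules at B3LYP-D3(BJ)/def2-SVP in the gas phase for the cyclopropyl member, 1.2 kcal/mol, is higher than that for the allyl member, -1.7 kcal/mol.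

Now go to the transition states, and keep your eye on the two atoms beside N7. What does C9-C8 look like in each member? C9-C8 at the transition state of the cyclopropyl member, 2.01 Å, is shorter than that bond at the transition state of the allyl member, 2.10 Å. And O5-C4, on the other side of N7? O5-C4 at the transition state of the allyl member, 2.02 Å, is shorter than that bond at the transition state of the cyclopropyl member, 2.12 Å.

How far have the forming bonds come? For that question, the bond orders are of Wiberg's kind, in the IAO basis, at B3LYP-D3(BJ)/def2-SVP. The mean share of their change in bond order that the two forming bonds have made at the transition state of the cyclopropyl member, 43%, and that at the transition state of the allyl member, 42%, are about the same. The transition state is central in both members. Which bond is further along in the cyclopropyl member? At the transition state of the cyclopropyl member, C9-C8 is further along than O5-C4. And how evenly do the two bonds change across the pair? The synchronicity at the transition state of the cyclopropyl member, 0.81, is smaller than that at the transition state of the allyl member, 0.93.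

Where does the step end? Both products hold the ring of N7, C9, C8, C4 and O5, and the energy of the whole step comes next. The reaction energy in electronic energy between the separate, relaxed molecules of the two sides at ωB97M-V/def2-TZVP//B3LYP-D3(BJ)/def2-SVP in the gas phase for the cyclopropyl member, -31.6 kcal/mol, and that for the allyl member, -32.5 kcal/mol, are about the same.

One comparison remains. Does the C9-C8 distance at the transition state go along with the barrier here?

In this pair the lower barrier in electronic energy above the separated molecules at ωB97M-V/def2-TZVP//B3LYP-D3(BJ)/def2-SVP in the gas phase goes with the longer C9-C8 distance at the transition state.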